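`COC(=O)[N-:9]/[N+:3](C)=[N:1]/C.C[Se][CH:6]=[CH2:5]`

Five atoms make the ring I have to watch: N1, N3, N9, C6 and C5. I write the reaction out with its labels and read it from there: `COC(=O)[N-:9]/[N+:3](C)=[N:1]/C.C[Se][CH:6]=[CH2:5]>>COC(=O)[N:9]1[N:3](C)[N:1](C)[CH2:5][C@H:6]1[Se]C`

As drawn, from left to right, this step is a 1,3-dipolar cycloaddition of an azimine to an alkene.

I take the left side atom by atom. N9 carries the ester group and a negative formal charge. N3 is the middle atom of the three nitrogens; it carries a methyl group and a positive formal charge. N1 is double-bonded to N3 and carries the second methyl group. In the other molecule, C6 holds the methylseleno group and C5 is the methylene end, with a double bond between them.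

Now the right side. N9 is bonded to C6, and N1 is bonded to C5. The three nitrogens stay linked as a chain, and that chain is closed by C5 and C6 into a five-membered ring. No formal charge is left anywhere. Two bonds form, then: N1-C5 and N9-C6. N1-N3 drops to a single bond. C5-C6 drops to a single bond. C6 and N9 are neighbours in the ring, one with the methylseleno group, the other with the ester group. The transition state is endo, with methylseleno as the reference group.

I settle my terms now. What follows is electronic energy at B3LYP-D3(BJ)/def2-SVP in the gas phase wherever nothing else is named, with each barrier counted from the complex of the two partners. Also, the bond orders are of Wiberg's kind, in the IAO basis.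

The bonds to look at along the path are N1-C5 and N9-C6. 25% into the stretch of the path in which the bonds change, the electronic energy at B3LYP-D3(BJ)/def2-SVP in the gas phase stands at 9.5 kcal/mol above the complex of the two partners; N1-C5 is 2.36 Å long (bond order 0.16), N9-C6 is 2.49 Å long (0.12).

Where does the transition state lie? The transition state lies at 50% of the stretch of the path in which the bonds change. How far have the bond changes come there? Judged by how far the bond changes have come, the transition state is early. How high is the saddle point? I get a barrier of 13.8 kcal/mol in electronic energy above the complex of the two partners at B3LYP-D3(BJ)/def2-SVP in the gas phase. Beside it stands a barrier of 17.6 kcal/mol in electronic energy above the complex of the two partners at ωB97M-V/def2-TZVP//B3LYP-D3(BJ)/def2-SVP in the gas phase. The path has a single stage.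

I return to N1-C5 and N9-C6 beyond the saddle point. 98% into the stretch of the path in which the bonds change, the electronic energy at B3LYP-D3(BJ)/def2-SVP in the gas phase stands at 18.3 kcal/mol below the complex of the two partners; N1-C5 is 1.51 Å long (bond order 0.97), N9-C6 is 1.61 Å long (0.89). The point at 98% of that stretch is not the path's end: its energy stands 12.5 kcal/mol above the minimum at the product end of the path. I finish with a reaction energy in electronic energy between the minima at the two ends of the path at B3LYP-D3(BJ)/def2-SVP in the gas phase that comes to -30.8 kcal/mol.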